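Bonds to make and break, noted for later, in `C[CH2:3][CH2:1][NH2:8].[H]/[N:9]=[CH:4]/ON>>[NH:8]=[CH2:1].C[CH2:3][CH:4](ON)[NH2:9]`: C3-C4 and H8-N9 form, C1-C3 and N8-H8 break. Steps of two public data sets, computed anew, with the same pattern of forming, breaking and order-changing bonds between the same elements make up its class.

Start with the amine. `C[CH2:3][CH2:1][NH2:8]` is propylamine: a methyl group on C3, C3 joined to C1, and C1 joined to the nitrogen N8. C1 and C3 each carry two hydrogens. N8 also carries two, and H8 is one of them.

The partner, `[H]/[N:9]=[CH:4]/ON`, is an imine. C4 is double-bonded to N9, and N9 carries one hydrogen. C4 carries one hydrogen and an oxygen, and that oxygen bears an amino group. This oxygen and its amino group are in none of the bond changes, so the aminooxy group simply stays on C4. All four species are drawn neutral, two molecules on each side.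

The carbon skeleton changes at one point: C3, with its methyl group, gives up C1 and takes C4 as its new partner. H8 passes from N8 to N9. C1-N8 rises to a double bond, and C4-N9 drops to a single bond. At the saddle point the reacting atoms form a ring of six atoms: C1, C3, C4, N9, H8 and N8.

New on the product side: `[CH2:1]=[NH:8]`, methanimine, is the C1-N8 fragment, with two hydrogens on C1 and one on N8. In `C[CH2:3][CH:4]([NH2:9])ON`, C4 now bears the ethyl chain through C3, and N9 is an amino nitrogen holding the former H8.

Counted from the separated molecules: electronic energies, gas phase, geometries from B3LYP-D3(BJ)/def2-SVP throughout. At B3LYP/def2-SVP this step's barrier is 83.7 kcal/mol, at B3LYP-D3(BJ)/def2-SVP 76.4 kcal/mol: a move by -7.3 kcal/mol. That move has a median of -7.2 kcal/mol in its class (88 steps computed alike) and runs from -8.4 kcal/mol to -5.7 kcal/mol in eight of ten: this step lies inside that span. A next step of this class computed alike: its barrier at B3LYP/def2-SVP plus the class's median, give or take 1.5 kcal/mol, is what to expect at B3LYP-D3(BJ)/def2-SVP: it held in eight of ten or more of these steps. For this step the sum is 76.5 kcal/mol and the barrier at B3LYP-D3(BJ)/def2-SVP 76.4 kcal/mol: 0.1 kcal/mol apart, within the allowance; without the median added the miss is 7.3 kcal/mol; this step is one of the 88 steps counted.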